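The forecaster could see the two drawn structures, the list of bonds that change, and the method and medium to be used. It could see no energy, no length and no bond order from the calculation.

The step is `C/[C:9]([C@H:2](N)[OH:7])=[CH:6]\O>>C/[C:9](=[CH:2]\N)[CH:6](O)[OH:7]`. In the reactant `C/[C:9](=[CH:6]\O)[C@H:2](N)[OH:7]` the hydroxyl oxygen O7 is bonded to C2, the carbon that also bears the amino group. C9 bears the methyl group and is doubly bonded to C6, which bears a hydroxyl group of its own. In the product `C/[C:9](=[CH:2]\N)[CH:6](O)[OH:7]` O7 is bonded to C6, which now has two hydroxyl groups, and the double bond lies between C9 and C2. Between the two drawings C2-O7 breaks and C6-O7 forms. C9-C2 rises to a double bond, and C6-C9 drops to a single bond. The reacting atoms C2, C9, C6 and O7 make a ring of four at the saddle point.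

The forecaster pictured O7 bridging C2 and C6, with both of its bonds partial. It reasoned that a shift through so small a ring should be costly, since overlap at the bridging oxygen would be poor. The forecaster argued that the amino group on C2 would feed electrons toward the carbon that gives up the oxygen, and that the hydroxyl group on C6 would do the same at the receiving carbon. It thought that the saddle point would therefore look like a cation of three carbons beside a hydroxide. It expected the gas phase to penalise that separation of charge, so the barrier should come down from the pericyclic extreme without becoming small. The forecaster judged the two sides to be of like stability, so it expected a central transition state with a nearly even bridge. It guessed that both partial bonds would be long, and that C2-O7 would be the shorter of the two, since the carbon with the amino group should keep the oxygen closer.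

Now the calculated geometry. The saddle point shows lengths of 2.33 Å for C2-O7 and 2.32 Å for C6-O7 at the transition state. For what follows, by bond order is meant the Wiberg bond order in the IAO basis, by charge the IAO charge, at B3LYP-D3(BJ)/def2-SVP on the data set's geometries. The bridge consists of C2-O7 with a bond order of 0.26 at the transition state and C6-O7 with a bond order of 0.26. The carbon frame has C9-C2 with a bond order of 1.33 and C6-C9 with a bond order of 1.41. On how far each bond to oxygen has come: C2-O7 stands at 74% of its change in bond order, and C6-O7 stands at 25% of its change in bond order. On the pair as a whole: the two forming and breaking bonds have made 50% of their change in bond order on average. The charges there give O7 with a charge of -0.86 e, beside C2 with a charge of 0.10 e and C6 with a charge of 0.20 e.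

What does the shift cost? A word on convention: energies are given in electronic energy at B3LYP-D3/TZVP in the gas phase, unless something else is named, and a barrier is counted from the reactant as the data set optimised it on its own. The saddle point and the energies, at B3LYP-D3/TZVP, come from the RGD1 data set, which assigned the saddle point to this reaction with a trained classifier and reports no path followed from it at a DFT level; ours, on the data set's geometries, are the bond orders and charges, at B3LYP-D3(BJ)/def2-SVP. The data set lists this step in the opposite direction: the side told here as the reactant is the one that it lists as the product, and the barrier told here is counted from the data set's own energies of the saddle point and of that side. The calculation gives a 42.8 kcal/mol barrier in electronic energy at B3LYP-D3/TZVP in the gas phase (above the reactant as the data set optimised it on its own). For the step as a whole it gives a reaction energy of -5.5 kcal/mol in electronic energy at B3LYP-D3/TZVP in the gas phase (between the molecules of the two sides, each as the data set optimised it on its own). At this level the step is more downhill than the forecaster's guess of like stability implied. For the way back the calculation gives a reverse barrier in electronic energy at B3LYP-D3/TZVP in the gas phase (above the product as the data set optimised it on its own) that comes to 48.4 kcal/mol.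

That leaves the verdicts, item by item. On the barrier: the blind forecast of 41.0 kcal/mol for the barrier in electronic energy at B3LYP-D3/TZVP in the gas phase (above the reactant as the data set optimised it on its own) came out 1.8 kcal/mol too low, which counts as a hit. On the position of the saddle point: the blind forecast that the transition state would be central holds: the transition state is central. On the breaking bond: the blind forecast of 2.05 Å for C2-O7 at the transition state came out 0.28 Å too short. On the forming bond: the forecast of 2.15 Å for C6-O7 came out 0.17 Å too short.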